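How high is the barrier when this molecule turns about the bond between its rings? Start with the drawing: `[c:10]1([CH3:6])n(C)n[c:3]([CH3:2])[c:8]1-[c:5]1[cH:4]nc(c2[c:1]1[cH:9]c(-c1csc3c1ccnc3)o2)N`. The moving part is C8-C5, which joins a five-membered ring holding two adjacent ring nitrogens, one of them bearing a methyl group, to a six-membered ring holding one ring nitrogen and an amino group. That six-membered ring shares an edge with a furan ring, and the furan carries a thiophene ring fused to a pyridine ring. The step is the passage of two joined aromatic rings through one plane. Next to the axis, C3 bears a methyl group, C10 bears a methyl group, C1 belongs to a fused ring and C4 bears a hydrogen. Going through the plane brings C3 past C4 and C10 past C1. A neural network potential named OrbMol v2 supplied both energies and geometries.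

A forecaster saw only the drawing and the motion. The forecaster reasoned that in the flat form each methyl had to press against a hydrogen at the same moment, the one on C3 against H4 and the one on C10 against H9. That double clash, the forecaster judged, drove the rings far out of plane, and weak conjugation across the bond could not compete, though the methyls settled a little toward the smaller contacts and kept the twist short of perpendicular. Geometry then lowered the barrier: the five-membered ring splayed its substituents outward and the fused furan pulled H9 back, which made the clash milder than in a dimethylated biphenyl with a naphthalene-like partner. Passing through the plane still demanded two methyl-hydrogen contacts at once, eased by bent exocyclic bonds, opened angles and methyl rotation. The forecaster took the H9 contact as the harder one and let regained conjugation offset a little of the cost.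

Here is what the calculation found. Values are gas-phase electronic energy, counted from the starting form, unless noted. The path climbs to a saddle point 11.2 kcal/mol above the start in electronic energy. A single initial conformer lies behind the barrier. On the barrier in electronic energy the forecaster said 12.0 kcal/mol, which is 0.8 kcal/mol too high. The same passage carries a barrier of 14.2 kcal/mol in free energy at 298 K, low modes treated after Grimme. The potential imitates ωB97M-V/def2-TZVPD. The end minus the start comes to 0.1 kcal/mol in electronic energy, and the two count as level. The free energy of the step at 298 K comes to 0.0 kcal/mol.

The shape of the path comes next, starting with the twist. At the start the twist about C8-C5 is about 55°, at the transition state 0°, at the end about 55°. The dihedral angle C3-C8-C5-C1 measures -179° in the transition state. On the twist at the start the forecaster said 70°, which is about 15° too wide. Now read the contacts edge by edge. At the transition state, where C3 meets C4, H2···H4 is down to 2.02 Å. On the edge where C10 faces C1, the closest contact at the transition state is H6···H9 at 1.99 Å. The ring bond and its neighbouring angle finish the geometry. At the transition state C8-C5 stands at 1.49 Å; it is 1.47 Å at the start and 1.47 Å at the end. The angle C8-C5-C1 reads 128° in the transition structure, against 123° at the start and 123° at the end. One limit remains. A second flat form, C3 beside C1, was left out.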